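What happens, bond by bond, when `COC(=O)[N+](=O)[O-]` adds across the double bond of `C=CC(=O)OC`?

Start with the drawings, because they already tell you which atoms to watch. Here are the two molecules with their reacting atoms labelled: `COC(=O)[N+:8](=[O:3])[O-:1]` and `COC(=O)[CH:9]=[CH2:4]`. In the first, the nitrogen N8 carries a positive formal charge and three substituents: O3, joined by a double bond; O1, joined by a single bond and carrying a negative formal charge; and an ester group, bound through its carbonyl carbon. So the reacting part of this molecule is an oxygen, a nitrogen and an oxygen in a row, with the ester group sitting on the middle atom. In the second molecule, the double bond has two different ends. C9 carries a hydrogen and an ester group of its own, while C4 is a plain methylene end.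

Now look at the product, `COC(=O)[N:8]1[O:3][CH2:4][C@@H:9](C(=O)OC)[O:1]1`. O3 is bound to C4 and O1 is bound to C9, so O3-C4 and O1-C9 are the two new bonds. Follow the atoms N8, O3, C4, C9 and O1 around, and you come back to N8: the chain has closed into a ring of five atoms. N8 keeps its ester group and now stands between the two oxygens. C9 keeps its ester group and its hydrogen, and it is a stereocentre as drawn. O3-N8 drops to a single bond, C4-C9 drops to a single bond, and the formal charges are gone.

Three questions stay open, and the drawings alone leave them unanswered. Where along the path does the transition state lie? How high is the barrier? And do O3-C4 and O1-C9 form together or one after the other?

We need two conventions for the numbers. Energies are given in electronic energy at B3LYP-D3(BJ)/def2-SVP in the gas phase, unless something else is named, and a barrier is counted from the complex of the two partners. Also, by bond order is meant the Wiberg bond order in the IAO basis, by charge the IAO charge. The transition state in this calculation is endo, with a carbonyl group turned s-cis to the reacting double bond beside it, and with the reacting atoms in a ring of five atoms.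

Now walk along the path from the reactant end. On the climb, keep your eye on the pair of new bonds, O3-C4 and O1-C9. 51% into the stretch of the path in which the bonds change, the electronic energy at B3LYP-D3(BJ)/def2-SVP in the gas phase stands at 22.9 kcal/mol above the complex of the two partners; O3-C4 is 1.85 Å long (bond order 0.47), O1-C9 is 2.12 Å long (0.31).

Next, locate the top of the climb. The transition state comes at 58% of the stretch of the path in which the bonds change, and judged by how far the bond changes have come, the transition state is central. At this saddle point the reaction faces a barrier of 23.6 kcal/mol in electronic energy above the complex of the two partners at B3LYP-D3(BJ)/def2-SVP in the gas phase. Beside it stands a barrier of 27.2 kcal/mol in electronic energy above the complex of the two partners at ωB97M-V/def2-TZVP//B3LYP-D3(BJ)/def2-SVP in the gas phase.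

That brings us to your bond-by-bond view, so take each new bond on its own. O3-C4 reaches half of its change at 51% of the stretch of the path in which the bonds change, and O1-C9 reaches half of its change at 65% of that stretch. Along the path the bonds change in one stage.

What remains is the product end of the stretch, with the ring of the product in view. 99% into the stretch of the path in which the bonds change, the electronic energy at B3LYP-D3(BJ)/def2-SVP in the gas phase stands at 4.8 kcal/mol above the complex of the two partners; O3-C4 is 1.46 Å long (bond order 0.92), O1-C9 is 1.57 Å long (0.86).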